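Note to self, reading the groups off the drawing: in `C=[C:6]([C:3]#N)[N:2]=[C:4]=O>>C=[C:6]=[N:2][C:4](=O)[C:3]#N` a cyano group and a methylene end sit on C6, and the isocyanate group, N2 and C4 with its oxygen, sits on C6 as well.

A carbon-carbon bond forms, a carbon-carbon bond breaks, a carbon-nitrogen single bond becomes a double bond and a carbon-nitrogen double bond becomes a single bond: this pattern the step shares with the other members of its class, steps that start from one molecule, all from two public data sets, all recomputed at one level. Membership goes by the changing bonds and by which of them share an atom, not by what else the molecule bears; the largest member has 10 non-hydrogen atoms.

Start with the reactant, one small molecule with three groups on one carbon. C6 holds the methylene carbon by a double bond and holds C3, the carbon of the cyano group, and N2 by single bonds. N2 holds C4 by a double bond, and C4 holds its oxygen by a double bond, which leaves C4 with two neighbours. Along the chain, C3 and C4 are three bonds apart, through C6 and N2. These four atoms are the reacting atoms, and at the saddle point they form a ring of four atoms. C6-C3 breaks and C4-C3 forms, which takes the cyano group from C6 to C4. C6-N2 rises to a double bond and N2-C4 drops to a single bond. New in the product: C6 has two neighbours, the methylene carbon and N2, each held by a double bond, and C4 is a carbonyl carbon bearing the cyano group and N2.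

Measured from the minimum at the reactant end of the path, the two barriers share one level, B3LYP-D3(BJ)/def2-SVP in the gas phase, which also gave geometries and harmonic frequencies; in this class one molecule passes through the saddle point. A barrier with zero-point energy is the electronic barrier plus the change in the energy that vibrations retain at absolute zero. This step's barrier is 83.4 kcal/mol in electronic energy and 80.0 kcal/mol with zero-point energy: a correction of -3.4 kcal/mol. -2.6 kcal/mol is the median correction over 139 of the class's steps, and -3.7 kcal/mol to -1.7 kcal/mol holds four in five of them; the step told here lies inside that range. For a further step of the class: its electronic barrier less 2.6 kcal/mol, margin 1.1 kcal/mol: enough in at least four of five counted steps. Applied here the rule yields 80.8 kcal/mol, the calculation 80.0 kcal/mol; that leaves 0.8 kcal/mol, which is inside the margin.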